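`CC[c:4]1o[cH:6][cH:1][cH:5]1.C1COC([CH:2]=[O:3])O1`

What does one group on C4 do to a step in which C4 itself takes on a new bond? The ethyl member is drawn as `CC[c:4]1o[cH:6][cH:1][cH:5]1.C1COC([CH:2]=[O:3])O1>>CC[C@@:4]12O[C@@H:6]([CH:1]=[CH:5]1)[C@H:2](C1OCCO1)[O:3]2`, and the chloro member as `Cl[c:4]1o[cH:6][cH:1][cH:5]1.C1COC([CH:2]=[O:3])O1>>Cl[C@:4]12O[C@H:6]([CH:1]=[CH:5]1)[C@@H:2](C1OCCO1)[O:3]2`. The aldehyde `[O:3]=[CH:2]C1OCCO1` is the same in both reactions; the furan partner is `CC[c:4]1[cH:5][cH:1][cH:6]o1` in one and `Cl[c:4]1[cH:5][cH:1][cH:6]o1` in the other. Two bonds form: C6-C2 joins the unsubstituted carbon beside the ring oxygen to the carbonyl carbon, and C4-O3 joins the carbonyl oxygen to the ring carbon that bears the group. In the product, C1-C5 rises to a double bond, while C6-C1, C5-C4 and C2-O3 each drop to a single bond. The varied group thus sits directly on C4, an atom that gains a bond; C6 and C2, the atoms of the other new bond, carry no change. Two questions are open. How high is the barrier in each member? And at the transition state, does the group on C4 touch C4-O3 alone, or C6-C2 as well?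

For the energies, the setting, unless another is named: electronic energy, ωB97M-V/def2-TZVP//B3LYP-D3(BJ)/def2-SVP, the gas phase, with a barrier measured from the separated molecules. For the barrier, the calculation finds that going from the ethyl member to the chloro member raises the barrier in electronic energy above the separated molecules at ωB97M-V/def2-TZVP//B3LYP-D3(BJ)/def2-SVP in the gas phase by 3.1 kcal/mol, from 16.6 kcal/mol to 19.7 kcal/mol.

Now the transition state of each member. The reacting atoms form a ring of six atoms, and the shape is exo. By bond order is meant the Wiberg bond order in the IAO basis, at B3LYP-D3(BJ)/def2-SVP. The bond to look at is C4-O3, at the atom that carries the group; then comes C6-C2. How long is each, and how much of its change in bond order has each made? In the optimised structures, the two members are about the same in the C6-C2 distance, the C4-O3 distance, the share of its change in bond order that C6-C2 has made and the share of its change in bond order that C4-O3 has made, all at the transition state. Which of the two new bonds has come further inside each member? C6-C2 is further along than C4-O3 at the transition state of the ethyl member, and at the transition state of the chloro member, C4-O3 is less advanced than C6-C2. Where along the path does the saddle point lie? The transition state is central in both members.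

And where does the step end? As computed, the reaction energy in electronic energy between the separate, relaxed molecules of the two sides at ωB97M-V/def2-TZVP//B3LYP-D3(BJ)/def2-SVP in the gas phase for the ethyl member, -5.3 kcal/mol, and that for the chloro member, -4.6 kcal/mol, are about the same. A final pair of numbers returns to the barrier: the barrier in electronic energy above the separated molecules at B3LYP-D3(BJ)/def2-SVP in the gas phase for the ethyl member, 14.1 kcal/mol, is lower than that for the chloro member, 17.4 kcal/mol.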